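Both sides of this step hold the same bonds, the same rings and the same drawing: `C1[CH:8]([CH2:9]CCC1)[n:5]1[c:4]([cH:7]nc1)-[c:3]1[c:2](cc(c[cH:10]1)OC)[O:1]C`. The moving part is C4-C3, which joins an imidazole ring, with a cyclohexyl group on N5, to a benzene ring whose C2 and the carbon para to C3 bear methoxy groups. The motion is the passage of two joined aromatic rings through one plane. Next to the axis, N5 bears a branched alkyl carbon, C7 bears a hydrogen, C2 bears a methoxy group and C10 bears a hydrogen. Energies and coordinates were computed with a neural network potential named OrbMol v2. Going through the plane brings N5 past C10 and C7 past C2.

The forecaster began from the cyclohexyl group on N5, whose branched carbon C8 sat right beside the moving bond, and judged that the wider splay of substituents at a five-membered ring eased this crowding only in part. It expected a strongly twisted start, since the cyclohexyl group could not lie near the plane of the benzene ring, while weak conjugation and a tolerant methoxy side kept the twist short of perpendicular. It took the computed flat form to be the easier of the two possible ones, with C7 and its small hydrogen H7 facing the methoxy oxygen in a mildly favourable contact. The cost, in its view, lay on the other side, where C8 and H8 pressed against H10. It allowed that the cyclohexyl ring could turn H8 toward the benzene ring and that the exocyclic angles could open, softening the clash without removing it, while regained conjugation offset part of the strain. The barrier was thus judged to be a single hindered ortho contact, moderately relieved, and the forecaster committed to a moderate figure.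

The calculated path leads from the start through one saddle point to an end of the same drawing. The angle between the two ring planes moves from about 60° through 1° in the transition structure to about 60°. On the twist at the start the forecaster named 62°, which is about 2° too wide. Where N5 passes C10, H8···H10 closes to 1.78 Å in the transition structure. Where C7 passes C2, H7···O1 closes to 2.15 Å at the saddle. The potential was trained to match ωB97M-V with def2-TZVPD. N5-C8 turns as well on the way: the torsion C4-N5-C8-C9 is -164° in the transition state. C4-C3 runs from 1.47 Å through 1.48 Å at the saddle point to 1.47 Å. Barriers start from the starting minimum, in gas-phase electronic energy, unless noted. The turn costs an 8.9 kcal/mol barrier in electronic energy. The path was traced from a single starting conformer. The forecast of 6.5 kcal/mol for the barrier in electronic energy lay 2.4 kcal/mol too low. The calculation gives 10.5 kcal/mol as the free energy of activation at 298 K (low modes treated after Grimme). The end lies at 0.0 kcal/mol in electronic energy against the start, which counts as level. The free energy of the step at 298 K comes to 0.0 kcal/mol. The passage with N5 facing C2 was not computed.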